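The ring of atoms in which the bonds change comes straight from the reaction as drawn: `Br/[CH:7]=[CH:4]/[CH:1]=[CH2:3].O=C[C:9](F)=[CH2:2]>>O=C[C@@:9]1(F)[CH2:3][CH:1]=[CH:4][C@H:7](Br)[CH2:2]1`. At the transition state the reacting atoms form a ring of six: C3, C1, C4 and C7 of `[CH2:3]=[CH:1]/[CH:4]=[CH:7]/Br`, then C2 and C9 of `[CH2:2]=[C:9](F)C=O`. Bromine sits on C7; fluorine and a formyl group sit on C9. C3-C9 forms and C7-C2 forms. C1-C4 rises to a double bond. C3-C1 drops to a single bond, C4-C7 drops to a single bond, and C9-C2 drops to a single bond. The product is `O=C[C@@]1(F)CC=C[C@H](Br)C1`. The step drawn here, read from left to right, is a Diels-Alder reaction. The transition state is exo, with formyl as the reference group, and s-cis.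

This saddle point is one structure. How many numbers can be quoted as its barrier, in which kinds of energy, and from which zero?

For the opening figure, what follows is electronic energy at ωB97M-V/def2-TZVP on geometries from B3LYP-D3(BJ)/def2-SVP in the gas phase, with each barrier counted from the separated molecules, wherever nothing else is named. The starting value for this step is an 18.1 kcal/mol barrier in electronic energy above the separated molecules at ωB97M-V/def2-TZVP//B3LYP-D3(BJ)/def2-SVP in the gas phase. The first correction brings a 19.7 kcal/mol barrier in electronic energy with zero-point energy above the separated molecules at ωB97M-V/def2-TZVP//B3LYP-D3(BJ)/def2-SVP in the gas phase. Next along the series comes an 18.9 kcal/mol barrier in enthalpy above the separated molecules at ωB97M-V/def2-TZVP//B3LYP-D3(BJ)/def2-SVP in the gas phase. The next quantity is the one that enters the rate of a step: the difference between transition state and starting point at a fixed temperature and pressure, with the thermal motion of the molecules counted in. Here the calculation arrives at a 33.0 kcal/mol barrier in free energy (harmonic, 1 atm) above the separated molecules at ωB97M-V/def2-TZVP//B3LYP-D3(BJ)/def2-SVP in the gas phase. The treatment of the low modes is another choice, and it yields a 33.4 kcal/mol barrier in free energy (low modes after Grimme, 1 atm) above the separated molecules at ωB97M-V/def2-TZVP//B3LYP-D3(BJ)/def2-SVP in the gas phase. The standard state is one more choice, with a 31.1 kcal/mol barrier in free energy (harmonic, 1 M) above the separated molecules at ωB97M-V/def2-TZVP//B3LYP-D3(BJ)/def2-SVP in the gas phase. Both choices made at once give a 31.5 kcal/mol barrier in free energy (low modes after Grimme, 1 M) above the separated molecules at ωB97M-V/def2-TZVP//B3LYP-D3(BJ)/def2-SVP in the gas phase.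

From where is the barrier counted? The two molecules can be taken apart, or as the complex that they form at the reactant end of the path. That second zero gives the saddle point a 19.8 kcal/mol barrier in electronic energy above the complex of the two partners at ωB97M-V/def2-TZVP//B3LYP-D3(BJ)/def2-SVP in the gas phase. The same zero carries a 23.7 kcal/mol barrier in free energy (harmonic, 1 M) above the complex of the two partners at ωB97M-V/def2-TZVP//B3LYP-D3(BJ)/def2-SVP in the gas phase. How far apart do the two zeros lie? In the calculation, counted from the complex of the two partners the barrier in electronic energy at B3LYP-D3(BJ)/def2-SVP in the gas phase is 3.5 kcal/mol higher than counted from the separated molecules. Keep basis-set superposition in mind: with a double-zeta basis, partners that sit close use each other's basis functions, so the complex and the saddle point both come out a few kcal/mol too low relative to the separated molecules.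

Where does the step lead? The path ends with a reaction energy of -43.5 kcal/mol in electronic energy between the minima at the two ends of the path at B3LYP-D3(BJ)/def2-SVP in the gas phase. The step shows a reaction energy of -47.2 kcal/mol in electronic energy between the minima at the two ends of the path at ωB97M-V/def2-TZVP//B3LYP-D3(BJ)/def2-SVP in the gas phase.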